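Start with what hangs on the reacting atoms in `C=CC[N+:4](=[CH2:9])[O-:3].C[C:8]([N+](=O)[O-])=[CH2:6]>>C=CC[N:4]1[CH2:9][CH2:6][C@:8](C)([N+](=O)[O-])[O:3]1`: an allyl group on N4, and a methyl group and a nitro group on C8. The step drawn here, read from left to right, is a 1,3-dipolar cycloaddition of a nitrone to an alkene.

The nitrone is `C=CC[N+:4](=[CH2:9])[O-:3]`. N4 carries the allyl group, a double bond to the methylene carbon C9 and a single bond to O3, with a formal plus charge on N4 and a formal minus charge on O3. The alkene is `[CH2:6]=[C:8](C)[N+](=O)[O-]`. C6 is its methylene end, with two hydrogens and nothing else beside its double bond to C8. C8 has no hydrogen at all, so the two alkene ends differ. The nitro group keeps its own pair of formal charges on both sides of the arrow, and the terminal double bond of the allyl group stays as drawn.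

Two bonds form: C9-C6 joins the two methylene ends, and O3-C8 joins the nitrone oxygen to the substituted alkene carbon. The pairing as drawn puts the nitrone carbon on the unsubstituted end and the nitrone oxygen on the end with the two groups. C9-N4 drops to a single bond, and C6-C8 drops to a single bond. The transition state is exo, and there the reacting atoms N4, C9, C6, C8 and O3 form a ring of five atoms.

New in the product `C=CC[N:4]1[CH2:9][CH2:6][C@:8](C)([N+](=O)[O-])[O:3]1` is a saturated ring of five atoms, closed by C9-C6 and O3-C8. N4 and O3 carry no formal charge there. C8 now bears O3, C6, the methyl group and the nitro group, and it is drawn as a stereocentre.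

The geometries come from B3LYP-D3(BJ)/def2-SVP; the barriers, electronic energies in the gas phase, count from the complex of the two partners. From the separated molecules this step's barrier at B3LYP-D3(BJ)/def2-SVP reads 0.4 kcal/mol; they first bind to a complex 9.0 kcal/mol below them, and from that complex the barriers here are counted. The depth of the complex is no sharp number here: in a double-zeta basis close partners borrow each other's basis functions, and that lowers both the complex and the transition state by a few kcal/mol against the separated molecules. This step's barrier reads 9.4 kcal/mol at B3LYP-D3(BJ)/def2-SVP and 11.9 kcal/mol at B3LYP-D3(BJ)/def2-TZVP, a move by +2.5 kcal/mol. Its class, 386 steps computed alike, has a median of +2.5 kcal/mol for that change, with eight of ten from +1.7 kcal/mol to +3.1 kcal/mol: this step lies inside that span. A next step of this class computed alike: its barrier at B3LYP-D3(BJ)/def2-SVP plus the class's median, give or take 0.8 kcal/mol, is what to expect at B3LYP-D3(BJ)/def2-TZVP: it held in eight of ten or more of these steps. On this step itself 9.4 kcal/mol with the median added gives 11.9 kcal/mol, 0.0 kcal/mol from the 11.9 kcal/mol at B3LYP-D3(BJ)/def2-TZVP: within that allowance; without the median added the miss is 2.5 kcal/mol; this step is itself among the 386 steps counted.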